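To make and to break in `COC[CH2:3][C:5]Cl>>COC/[CH:3]=[CH:5]\Cl`: H3-C5 forms and H3-C3 breaks. The step drawn here, read from left to right, is a 1,2-shift of hydrogen in a singlet carbene. On the left stands a neutral chlorocarbene: the carbene carbon C5 carries a chlorine and no hydrogen, at the end of a chain that runs through C3 and another methylene carbon to a methoxy oxygen. C3 is itself a methylene carbon on this side, with H3 as one of its two hydrogens. On the right stands a neutral chloroalkene, with one molecule on each side of the arrow. C3-C5 rises to a double bond in the drawing. C5 now has the former H3 as its hydrogen, and C3 has one hydrogen left. The methoxymethyl group on C3 and the chlorine on C5 are drawn cis across that double bond, a stereo mark that the product has and the carbene lacks.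

In this class one molecule becomes another; a reaction energy here is the product side's energy less the reactant side's, taken between the reactant and the product, each at its lowest located minimum; energies, geometries and harmonic frequencies alike come from B3LYP-D3(BJ)/def2-SVP, gas phase; each species counts as an ideal gas at 1 atm, 298.15 K. The electronic reaction energy of this step, -61.0 kcal/mol, becomes -59.4 kcal/mol in free energy: the correction amounts to +1.6 kcal/mol. By itself the entropy term is +0.1 kcal/mol: no molecule is gained or lost, so little free motion is traded for vibration or back; zero-point energy and thermal enthalpy make up the other +1.5 kcal/mol of the correction. Over all 14,077 computed steps in which one molecule becomes another, whatever their class, none larger than 26 non-hydrogen atoms, 0.0 kcal/mol is the median correction, and from -1.7 kcal/mol to +2.8 kcal/mol lie four in five; where no class is known, nothing is added to the electronic reaction energy; keep a margin of 2.8 kcal/mol. Counting this class alone, 117 steps give a median correction of +1.7 kcal/mol, four in five between +0.3 kcal/mol and +2.8 kcal/mol; the step told here stands inside that range. The reaction energy in free energy of a further step of this class is estimated by its electronic reaction energy plus 1.7 kcal/mol, the margin being 1.4 kcal/mol, as far as that range reaches from the median; both margins are on the correction between the two kinds of energy, neither on the level's own error. This step by the coarser rule: -61.0 kcal/mol unchanged, against -59.4 kcal/mol from the calculation, a gap of 1.6 kcal/mol, inside that rule's margin of 2.8 kcal/mol. By the class's median, -61.0 kcal/mol plus 1.7 kcal/mol, the estimate for this step is -59.3 kcal/mol: a gap of 0.1 kcal/mol to the computed -59.4 kcal/mol, inside the class's margin of 1.4 kcal/mol; on this step the class's rule is the closer of the two.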